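The drawn step reads `CCC[C:7]#[N+:4][CH2-:8].C1CC[C:3](=[O:9])C1>>CCC[C:7]1=[N:4][CH2:8][O:9][C:3]12CCCC2`. On the left, C7 bears a propyl chain and is triply bonded to N4, which carries a formal positive charge, while C8 is a methylene end on N4 with a formal negative charge. C3 is the carbonyl carbon of a ketone, and O9 is its oxygen. The ring of the ketone has five carbon atoms. The step drawn here, read from left to right, is a 1,3-dipolar cycloaddition of a nitrile ylide to a carbonyl group. Partner A is `[CH2-:8][N+:4]#[C:7]CCC`, which bears N4, C7 and C8, and partner B is `[O:9]=[C:3]1CCCC1`, which bears C3 and O9. On the right, C7-C3 and C8-O9 are new bonds, C7-N4 drops to a double bond, and C3-O9 drops to a single bond. The product holds a new five-membered ring, joined at a spiro centre to the carbocycle. Two bonds form, then, and the open questions concern the saddle point. How long are the new bonds there? Which of them has come further? Which partner gives electrons? How high is the barrier, and where does the step end?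

The optimised structure of the transition state, with a single imaginary frequency of 300i cm-1, has lengths of 2.12 Å for C7-C3 and 2.33 Å for C8-O9 at the transition state. The finished ring has C7-C3 at 1.53 Å at the product end of the path and C8-O9 at 1.42 Å. To say how far each bond has come, a measure is needed: charges are IAO charges and bond orders are Wiberg bond orders in the IAO basis, at B3LYP-D3(BJ)/def2-SVP. On that measure, C7-C3 stands at 39% of its change in bond order at the transition state, and C8-O9 stands at 20% of its change in bond order. At the transition state, C7-C3 is further along than C8-O9. The two forming bonds have made 29% of their change in bond order on average at the transition state, and the transition state is early. In the same structure, the bonds already present show a bond order of 1.58 for C3-O9 at the transition state and a bond order of 1.56 for C8-N4. Along the whole route, the path runs in one stage. As for the electrons, partner A has given up 0.27 e of charge at the transition state, and partner B has taken up 0.27 e of charge at the transition state.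

With the geometry described, the energies come next. Here the level is ωB97M-V/def2-TZVP//B3LYP-D3(BJ)/def2-SVP in the gas phase, energies are told in electronic energy and a barrier is measured from the separated molecules, save where something else is named. The climb comes out as a 5.2 kcal/mol barrier at ωB97M-V/def2-TZVP//B3LYP-D3(BJ)/def2-SVP in the gas phase, in electronic energy, above the separated molecules. What does it cost to bend each partner into shape, and what does their attraction pay back? The 12.1 kcal/mol of electronic energy to distort partner A, the 11.2 kcal/mol of electronic energy to distort partner B and the electronic interaction energy of -20.1 kcal/mol between them add up to the barrier of 3.2 kcal/mol in electronic energy above the separated molecules at B3LYP-D3(BJ)/def2-SVP in the gas phase. The step ends with a -58.5 kcal/mol reaction energy at ωB97M-V/def2-TZVP//B3LYP-D3(BJ)/def2-SVP in the gas phase, in electronic energy, between the separate, relaxed molecules of the two sides.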